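The ethoxy member is `CCO[C:8]1=[CH:1][CH:4]=[CH:9][C:2](C)(C)[S:6]1>>CCO[C:8](/[CH:1]=[CH:4]\[CH:9]=[C:2](C)C)=[S:6]` and the acetoxy member is `CC(=O)O[C:8]1=[CH:1][CH:4]=[CH:9][C:2](C)(C)[S:6]1>>CC(=O)O[C:8](/[CH:1]=[CH:4]\[CH:9]=[C:2](C)C)=[S:6]`.

Read from left to right, both reactions drawn here are of one class: each is a six-electron ring opening of a 2H-thiopyran, in which the bond from sulfur to the saturated ring carbon breaks, to an open-chain thiocarbonyl compound with a cis middle double bond.

The single change between the two structures is the group on C8: an ethoxy group in the ethoxy member, an acetoxy group in the acetoxy member. Each starting material is a six-membered ring of five carbons and one sulfur, running S6, C8, C1, C4, C9, C2 and back to S6. C1-C8 and C9-C4 are its two drawn double bonds, and C2 is the saturated carbon, carrying two methyl groups. In both reactions one bond breaks, S6-C2, and no new bond forms between separate atoms, so the ring opens into a chain. Along that chain S6-C8 rises to a double bond, C1-C8 drops to a single bond, C4-C1 rises to a double bond, C9-C4 drops to a single bond and C2-C9 rises to a double bond. The oxygen of the changed group is bonded directly to C8. That carbon is no end of the breaking bond; it is next to one, being bonded to S6. Each product is an open-chain thiocarbonyl compound: C8 holds the sulfur and the group at one end, and C2 with its two methyl groups stands at the other end.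

The two barriers have the same kind of zero: the reactant at its lowest located minimum; two barriers that lie 1.0 kcal/mol or less apart count as too close to call; the numbers compared are barriers at B3LYP-D3(BJ)/def2-SVP in the gas phase; one set of geometries, from B3LYP-D3(BJ)/def2-SVP, serves both kinds of energy, and the harmonic frequencies come from there too; the free energies are for 298.15 K, each molecule taken as an ideal gas at 1 atm.

The barriers in electronic energy are 16.4 kcal/mol for the ethoxy member and 22.2 kcal/mol for the acetoxy member; the ethoxy member's is the lower by 5.8 kcal/mol.

In free energy, the ethoxy member has a barrier of 15.3 kcal/mol and the acetoxy member one of 20.0 kcal/mol; between the two lies a gap of 4.7 kcal/mol, the ethoxy member being the lower.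

The ethoxy member's barrier moves by -1.1 kcal/mol from electronic energy to free energy, the acetoxy member's by -2.2 kcal/mol; with its sign, as the acetoxy member's barrier less the ethoxy member's, the gap reads +5.8 kcal/mol and then +4.7 kcal/mol: a move of 1.1 kcal/mol.

Among 263 counted pairs that 242 reactions of the class form, by size, the median move is 1.6 kcal/mol for a barrier and 0.2 kcal/mol for a gap, and eight gaps of ten move by 0.7 kcal/mol or less; the order that is called in electronic energy, in 160 pairs, stands in free energy in 150, is turned round in none and is too close to call in 10; this pair is among those counted.

When a further pair of the class is taken up, the gap in electronic energy carries over to free energy as it is, within 0.7 kcal/mol in eight cases of ten; a barrier by itself moves by 1.6 kcal/mol in the median, at least twice as far as a gap (0.2 kcal/mol); the 0.7 kcal/mol comes from the spread of the gaps' moves and says nothing of the error of the harmonic treatment.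

Here the gap moves by 1.1 kcal/mol, which is beyond the allowance of 0.7 kcal/mol; the pair's order holds: the ethoxy member has the lower barrier in electronic energy and in free energy.

How often such an estimate holds was counted on some computed cases of the class; for further cases it may hold less often.

On the same geometries the more reliable ωB97M-V/def2-TZVP gives electronic barriers of 25.4 kcal/mol for the ethoxy member and 30.2 kcal/mol for the acetoxy member.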